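`OC[C:7]([CH2:8][O:3][CH:6]=[CH2:1])=[CH2:9]`

What margin do I keep on the barrier of a step like this one?

Start with the drawing, where a hydroxymethyl group sits on C7 and the ether oxygen O3 sits between C8 and C6: `OC[C:7]([CH2:8][O:3][CH:6]=[CH2:1])=[CH2:9]>>OC[C:7](=[CH2:8])[CH2:9][CH2:1][CH:6]=[O:3]`. As drawn, from left to right, this step is a Claisen-type [3,3]-sigmatropic rearrangement of an allyl vinyl or allyl aryl ether, sulfide or amine.

The reactant is an ether whose oxygen carries a vinyl group on one side, with C6 double-bonded to the terminal methylene C1. On the other side, O3 carries the methylene C8, attached to C7, and C7 is double-bonded to the terminal methylene C9. The product is an aldehyde with C6 as its carbonyl carbon, and a chain of C1 and C9 links C6 to C7. Between these structures, C1-C9 forms and O3-C8 breaks. C6-O3 rises to a double bond and C1-C6 drops to a single bond. C8-C7 rises to a double bond and C7-C9 drops to a single bond.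

The level is B3LYP-D3(BJ)/def2-SVP throughout, and the kind of energy is electronic; every barrier is taken from the reactant at its lowest located minimum; the geometries are those optimised in the gas phase, and a solvent model enters by single-point energies on them. From the gas phase to a conductor-like polarizable continuum model of toluene this step's barrier goes from 24.9 kcal/mol to 24.8 kcal/mol: a change of -0.1 kcal/mol. Looking at all 2,229 counted steps of this class, the barrier shifts by a median of -0.6 kcal/mol, in eight of ten steps by -1.1 kcal/mol to -0.1 kcal/mol; this step, itself counted, lies at the upper edge of that span. For a further step that belongs to this class, the barrier in the conductor-like model of toluene is estimated as the one in the gas phase less 0.6 kcal/mol; the margin on that is 0.5 kcal/mol, the span's greatest distance from the median; what the margin covers is the shift's spread among the counted steps, not a model's error; more than half of the median shift is margin here (0.5 kcal/mol of 0.6 kcal/mol): the direction carries to a further step, the size much less so. Carried out on this step, the rule gives 24.9 kcal/mol less 0.6 kcal/mol, that is 24.3 kcal/mol, and the calculation in the conductor-like model of toluene has 24.8 kcal/mol; the two lie 0.5 kcal/mol apart, inside the margin; with nothing taken off the gap would be 0.1 kcal/mol: on this step the rule does worse than leaving the barrier as it is.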